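How high is the barrier when a copper boryl complex meets an allyl group on a heterocycle we care about? Here is the step: `[Cu:2]<-1(<-[P:3](c2ccccc2)(c2ccccc2)c2ccccc2)([B:1]2OC(C(O2)(C)C)(C)C)<-[CH2:5]=[CH:4]1Cn1ncc2c1ncnc2SCc1cccnc1>>[Cu:2](<-[P:3](c1ccccc1)(c1ccccc1)c1ccccc1)[C@@H:4]([CH2:5][B:1]1OC(C)(C(C)(C)O1)C)Cn1ncc2c1ncnc2SCc1cnccc1`. The change drawn is an insertion of an alkene into a copper-boron bond that leaves copper on the inner carbon. At the start Cu2 holds triphenylphosphine. The same copper also holds B1, the boron of a pinacol boronate ring, and it grips the alkene C4-C5 side-on. C4 bears a methylene that leads to a pyrazolopyrimidine, and that ring system carries a pyridylmethyl thioether. In the product, Cu2 sits on C4 and keeps its phosphine. As the drawing has it, C5-B1 forms while Cu2-B1 and Cu2-C5 break. The neural network potential OrbMol v2 yielded coordinates and energies; OrbMol v2 imitates ωB97M-V/def2-TZVPD, and a small network trained at that level on like steps corrected energies and geometries alike. All three points were treated as singlets. The direction of addition was fixed by the drawing and not found by the calculation, and the direction with Cu2 on C5 is not covered here. No other reactive group of the molecule was tried.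

The forecaster was given the structures, the type of step, the method and a remark on the start, and no number. The forecaster reasoned that triphenylphosphine, a weaker donor than a carbene-type ligand, left copper fairly electron-poor and the alkene only loosely held. It judged that the empty orbital on B1 could accept electron density from C5, so the migration needed little reorganisation. It pictured a cyclic saddle point spanning Cu2, B1, C5 and C4, reached by a cheap rotation of the alkene, and it expected a modest barrier from a stabilised side-on start. It placed boron on the unhindered terminal carbon C5 and copper on C4, where it reasoned the electron-withdrawing heteroaryl-methyl group stabilised the developing carbon-copper bond, and it mistakenly thought this kept the bulk away from the phosphine, when in fact that group sits on the same carbon as the phosphine-bearing copper. It expected an early to middling saddle point, with the copper-boron bond stretched only a little and boron still far from C5. It reasoned that a strong boron-carbon bond and a copper-alkyl bond outweighed the lost carbon-carbon pi bond and the weaker copper-boron bond, and that a linear product suited copper, though it judged that losing the alkene's hold on the metal tempered the gain.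

Barriers count from the starting minimum, in gas-phase electronic energy. The computation finds a climb of 12.2 kcal/mol to the saddle point. A single initial conformer stands behind the barrier. That answers the opening question. The guess of 11.0 kcal/mol for the barrier ended up 1.2 kcal/mol too low. The end lies 20.0 kcal/mol below the start, which leaves a return barrier of 32.2 kcal/mol. The forecast of -20.0 kcal/mol for end minus start met the computed value.

Now the geometry along the path. Cu2-C5 runs from 2.03 Å through 1.97 Å at the saddle point to 2.89 Å. Cu2-C4 reads 1.99 Å at the saddle, against 2.08 Å at the start and 1.96 Å at the end. C4-C5 is 1.38 Å at the start, 1.48 Å at the saddle point and 1.54 Å at the end. Cu2-P3 is 2.25 Å at the start, 2.16 Å in the transition structure and 2.22 Å at the end. At the end C5-B1 measures 1.56 Å. The saddle-point length of C5-B1 is left out, as the method fixes it less well. Cu2-B1 is 2.03 Å both at the start and at the transition state. The guess for Cu2-B1 in the transition state, 2.15 Å, was 0.12 Å too long.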